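Student: If the nitrogen of this amino-substituted ring reaches across to bond to the carbon opposite, where along the way does the energy peak, and how high?

Tutor: Let us begin with the drawing, `C[c:2]1[cH:8][n:5]o[c:4]1N>>C[C:2]1=[CH:8][N:5]2O[C@:4]21N`. The reactant `C[c:2]1[cH:8][n:5]o[c:4]1N` is a five-membered ring. C4 carries the amino group and is bonded to the ring oxygen and to C2. C2 carries the methyl group and is bonded to C8, which holds a hydrogen. C8 is bonded to N5, and N5 closes the ring through the oxygen. In the product `C[C:2]1=[CH:8][N:5]2O[C@@:4]12N` a new bond C4-N5 forms across the ring. That creates a three-membered ring of C4, N5 and the oxygen, sharing an edge with a four-membered ring of C2, C8, N5 and C4. No bond breaks and no atom leaves. C4 ends with four single bonds and is a stereocentre.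

Now to what one would anticipate from the drawing alone. The forecaster reasoned that the flat conjugated ring would give up its stabilization and would have to pay for two small fused rings. It reasoned that the amino group could help only slightly, since its carbon would go from trigonal to tetrahedral. The forecaster thought the methyl group would be a spectator. The product was therefore expected to lie high above the reactant, and the transition state was expected to look like the product. The forecaster judged that such isomerizations should be thermally very hard, so it expected a high barrier. With a single bond forming, the forecaster expected one transition state and a path without any intermediate.

Two conventions are needed for the walk along the path. On energies, barriers are counted from the minimum at the reactant end of the path; unless something else is named they are given in electronic energy, in the gas phase, at B3LYP-D3(BJ)/def2-SVP. On bonding, by bond order is meant the Wiberg bond order in the IAO basis, by charge the IAO charge.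

The thing to watch is the distance between the carbon bearing the amino group and the ring nitrogen. On the reactant side of the summit, the calculation gives this much contact: 25% into the stretch of the path in which the bonds change, the electronic energy at B3LYP-D3(BJ)/def2-SVP in the gas phase stands at 80.5 kcal/mol above the minimum at the reactant end of the path; C4-N5 is 1.87 Å long (bond order 0.34).

Where is the summit itself? The calculation places it so that the transition state lies at 35% of the stretch of the path in which the bonds change. On the position: the blind forecast that the transition state would be late does not hold: judged by how far the bond changes have come, the transition state is central.

How high is it? The calculation gives an 80.9 kcal/mol barrier in electronic energy above the minimum at the reactant end of the path at B3LYP-D3(BJ)/def2-SVP in the gas phase. A single-point energy on the same geometry gives a 77.8 kcal/mol barrier in electronic energy above the minimum at the reactant end of the path at ωB97M-V/def2-TZVP//B3LYP-D3(BJ)/def2-SVP in the gas phase. On the height: the blind forecast of 55.0 kcal/mol for the barrier in electronic energy above the minimum at the reactant end of the path at B3LYP-D3(BJ)/def2-SVP in the gas phase came out 25.9 kcal/mol too low.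

Next look at the far end, where the three-membered ring is closed, and ask what the energy and the new bond are there. According to the calculation, 98% into the stretch of the path in which the bonds change, the electronic energy at B3LYP-D3(BJ)/def2-SVP in the gas phase stands at 71.8 kcal/mol above the minimum at the reactant end of the path; C4-N5 is 1.51 Å long (bond order 0.82).

What remains is the course of the bond changes between those points. On that: the blind forecast that the path would run in one stage holds: along the path the bonds change in one stage.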